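`[H]/[O+:8]=[C-:5]\[CH:6](C(N)=O)[CH3:2]`

Which bonds between C2, C5 and C6 have to be made and broken in `[H]/[O+:8]=[C-:5]\[CH:6](C(N)=O)[CH3:2]>>NC(=O)/[CH:6]=[C:5](\[OH:8])[CH3:2]`? In this step a carbon-carbon bond forms, a carbon-carbon bond breaks, a carbon-carbon single bond becomes a double bond and a carbon-oxygen double bond becomes a single bond; the steps of its class, steps that start from one molecule, taken from a public data set and computed anew, all share this pattern of bonds between the same elements. The sorting looks at the changing bonds and at which of them share an atom, at nothing beyond in the molecule; the members hold up to 10 non-hydrogen atoms.

What is the reactant? It is an open chain drawn with two formal charges. C5 has only two neighbours, C6 and O8, and is joined to O8 by a double bond. C5 carries the formal negative charge. O8 carries the formal positive charge and bears a hydrogen.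

What sits on the carbon next to C5? C6 is a saturated carbon with four neighbours: C5, the methyl carbon C2, one hydrogen and the carbon of a primary amide group. That amide carbon bears a doubly bonded oxygen and an amino nitrogen.

Which atom changes its partner? The methyl carbon C2 does: C2-C6 breaks and C2-C5 forms.

What becomes of the bonds between C5 and its two neighbours? C5-O8 drops to a single bond, and C5-C6 rises to a double bond.

What comes out? Reactant and product are isomers. The product is an enol free of formal charges, with a methyl group and a hydroxyl group on C5 and a new double bond to C6, which carries the amide group.

Barriers from the minimum at the reactant end of the path, in electronic energy, in the gas phase, on geometries optimised at B3LYP-D3(BJ)/def2-SVP. The barrier of this step: 37.9 kcal/mol at M06-2X/def2-TZVP; 38.9 kcal/mol at ωB97M-V/def2-TZVP; the move, +1.0 kcal/mol. Eight of ten of the 62 steps of its class computed alike show a move between +1.2 kcal/mol and +3.1 kcal/mol, with a median of +1.8 kcal/mol: this step lies under the lower end of that span. What carries over to a next step computed alike is the barrier at M06-2X/def2-TZVP plus the class's median, with an allowance of 1.3 kcal/mol, as an estimate of the barrier at ωB97M-V/def2-TZVP: it held in eight of ten or more of these steps. With nothing added this step's barriers at M06-2X/def2-TZVP and at ωB97M-V/def2-TZVP lie 1.0 kcal/mol apart; the class's median added gives a sum of 39.7 kcal/mol, 0.8 kcal/mol away: within the allowance; the allowance is the greater distance from the median to an end of the span, so a step past the end nearer the median may still lie within it. This step is itself among the 62 steps counted.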